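The reaction `CC(C)(C)[C:2]1=[C:4](C)[CH2:5]S[CH2:6]1>>CC(C)(C)[c:2]1[c:4](C)[cH:5]s[cH:6]1.[H][H]` starts from a five-membered ring of one sulfur and four carbons and ends at a thiophene and a hydrogen molecule. C5 and C6 are the two ring carbons bonded to sulfur, and they carry the reacting hydrogens: C5-H5 and H6-C6 break, and H6-H5 forms. In the localized drawing of the product, C6-C2 and C4-C5 each rise to a double bond, and C2-C4 drops to a single bond. C4 carries a methyl group in both members. C2 carries the group that varies: tert-butyl in `C[C:4]1=[C:2](C(C)(C)C)[CH2:6]S[CH2:5]1` and 3-cyanophenyl in `C[C:4]1=[C:2](c2cccc(C#N)c2)[CH2:6]S[CH2:5]1`. The group stands next to C6, one of the carbons that give up a hydrogen, and C2 itself has none to give. In the first member the atom attached to C2 is a quaternary carbon; in the second it is a carbon of a phenyl ring with a cyano group at its meta position.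

The forecaster reasoned that the aryl ring would conjugate with the delocalized ring forming at the transition state more strongly than with the reactant double bond. It reasoned that the cyano group would strengthen this effect. The forecaster judged that the saturated tert-butyl group could not conjugate and would leave the barrier close to that of an unsubstituted system. The forecaster concluded that the 3-cyanophenyl member would have the lower barrier, and it guessed a gap in favour of that member.

Here the level is ωB97M-V/def2-TZVP//B3LYP-D3(BJ)/def2-SVP in the gas phase, energies are told in electronic energy and a barrier is measured from the reactant at its lowest located minimum, save where something else is named. On the direction of the effect, the blind forecast that the 3-cyanophenyl member would have the lower barrier does not hold: the barrier in electronic energy above the reactant at its lowest located minimum at ωB97M-V/def2-TZVP//B3LYP-D3(BJ)/def2-SVP in the gas phase for the tert-butyl member, 61.4 kcal/mol, is lower than that for the 3-cyanophenyl member, 62.8 kcal/mol. The blind forecast of 1.5 kcal/mol for the gap by which the 3-cyanophenyl member would lie below the other, both barriers taken in electronic energy above the reactant at its lowest located minimum at ωB97M-V/def2-TZVP//B3LYP-D3(BJ)/def2-SVP in the gas phase, came out 2.9 kcal/mol too large. From one member to the other, the barrier in electronic energy above the reactant at its lowest located minimum at ωB97M-V/def2-TZVP//B3LYP-D3(BJ)/def2-SVP in the gas phase of the tert-butyl member lies 1.4 kcal/mol below that of the 3-cyanophenyl member.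

The varied group stands next to C6. The bond to ask about next is H6-C6, then C5-H5. In the optimised structures, H6-C6 at the transition state of the tert-butyl member, 1.54 Å, and C5-H5, 1.53 Å, are about the same, and H6-C6 at the transition state of the 3-cyanophenyl member, 1.54 Å, and C5-H5, 1.55 Å, are about the same. The question of progress comes next, and the bond orders are of Wiberg's kind, in the IAO basis, at B3LYP-D3(BJ)/def2-SVP. On that measure, H6-C6 and C5-H5 are about equally far along at the transition state of the tert-butyl member, and C5-H5 and H6-C6 are about equally far along at the transition state of the 3-cyanophenyl member. Along the path, the transition state is central in both members. Set side by side, the two members are about the same in the H6-H5 distance, the H6-C6 distance, the C5-H5 distance, the mean share of their change in bond order that the three forming and breaking bonds have made and the synchronicity, all at the transition state.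

The step ends at the thiophene and the hydrogen molecule, and the reaction energy in electronic energy between the separate, relaxed molecules of the two sides at ωB97M-V/def2-TZVP//B3LYP-D3(BJ)/def2-SVP in the gas phase for the 3-cyanophenyl member, 16.4 kcal/mol, is higher than that for the tert-butyl member, 14.3 kcal/mol. Returning to the barriers, the barrier in electronic energy above the reactant at its lowest located minimum at B3LYP-D3(BJ)/def2-SVP in the gas phase for the 3-cyanophenyl member, 59.3 kcal/mol, and that for the tert-butyl member, 58.4 kcal/mol, are about the same.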